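In `COC(OC)[N+:4]([BH3-:7])=[C:1](C)C>>COC(OC)[N:4]([BH2:7])[CH:1](C)C`, two methyl groups sit on C1, and N4 bears a carbon that carries two methoxy groups and one hydrogen. B7 bears three hydrogens, and H7 is one of them. As drawn, from left to right, this step is a hydride shift from boron to carbon in the Lewis adduct of a borane and an imine. The step starts from the Lewis adduct of the borane and the imine, and the B-N bond stays; the saddle point and the path are computed here for that adduct alone, in the gas phase.

Where do the formal charges stand in the reactant? N4 is drawn with a positive charge: it holds a double bond to C1 and single bonds to B7 and to the carbon with the methoxy groups. B7 is drawn with a negative charge and four bonds, three to hydrogen and one to N4. C1 has three neighbours, N4 and two methyl carbons, and holds no hydrogen.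

Which bonds change between these atoms? B7-H7 breaks and H7-C1 forms, and C1-N4 drops to a single bond.

What is new in the product? C1 now bears the former H7, and with its two methyl groups and N4 it has four single bonds. B7 now bears two hydrogens, and neither B7 nor N4 carries a formal charge.

Counted from the reactant at its lowest located minimum: electronic energies, gas phase, geometries from B3LYP-D3(BJ)/def2-SVP throughout. This step's barrier reads 25.0 kcal/mol at B3LYP-D3(BJ)/def2-SVP and 24.3 kcal/mol at B3LYP-D3(BJ)/def2-TZVP, a move by -0.7 kcal/mol. In its class 108 steps are computed alike, median move +0.3 kcal/mol; between -0.4 kcal/mol and +0.7 kcal/mol fall eight of ten moves: this step lies under the lower end of that span. The class's median move, +0.3 kcal/mol, is slight, and the allowance is what counts; for a next step computed alike expect the barrier at B3LYP-D3(BJ)/def2-TZVP within 0.7 kcal/mol of its barrier at B3LYP-D3(BJ)/def2-SVP plus the class's median: it held in eight of ten or more of these steps. Taken as it is, this step's barrier at B3LYP-D3(BJ)/def2-SVP misses the one at B3LYP-D3(BJ)/def2-TZVP by 0.7 kcal/mol; once the median is added the distance is 1.0 kcal/mol (the sum: 25.3 kcal/mol): outside the allowance; on this step the median added makes the miss larger, not smaller. The 108 steps counted include this step.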